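The bonds to be made and broken are read from the reaction as drawn: `C[C:2]#[N+:1][CH2-:4].CC(=O)[C:8](C)=[CH2:7]>>CC(=O)[C@@:8]1(C)[C:2](C)=[N:1][CH2:4][CH2:7]1`. The step drawn here, read from left to right, is a 1,3-dipolar cycloaddition of a nitrile ylide to an alkene. Two bonds form, C2-C8 and C4-C7, and each joins an end of the ylide to an end of the alkene. The ylide `[CH2-:4][N+:1]#[C:2]C` is a chain of three reacting atoms: C2 carries a methyl group and is triply bonded to N1, N1 bears a formal positive charge, and C4 is a methylene carbon with a formal negative charge. The alkene `[CH2:7]=[C:8](C)C(C)=O` has a methylene end at C7, while C8 bears a methyl group and an acetyl group. The C8-C7 double bond drops to a single bond, and no bond is lost outright. The triple bond of the ylide stands as a carbon-nitrogen double bond on the product side, where the formal charges are gone. The product `CC(=O)[C@:8]1(C)[CH2:7][CH2:4][N:1]=[C:2]1C` is an uncharged cyclic imine whose five-membered ring holds one nitrogen and four carbons. In it, C8 is bonded to four carbons, namely C2, C7, the methyl carbon and the acetyl carbon, and the drawing gives this centre one defined configuration. Electronic energies in the gas phase are used throughout; only the level of the energy changes: the geometries are those of B3LYP-D3(BJ)/def2-SVP; reaction energies are differences between the separate, relaxed molecules of the two sides. This step's reaction energy is -68.4 kcal/mol at B3LYP-D3(BJ)/def2-SVP and -75.5 kcal/mol at ωB97M-V/def2-TZVP: the reaction energy shifts by -7.1 kcal/mol. Among the 262 steps counted for this class, the shift has a median of -6.6 kcal/mol, eight of ten from -7.9 kcal/mol to -5.8 kcal/mol; this step is among those counted and lies inside that span. As to a further step of the class, the class's rule gives its reaction energy at ωB97M-V/def2-TZVP as the one at B3LYP-D3(BJ)/def2-SVP less 6.6 kcal/mol, give or take 1.3 kcal/mol, as far as that span reaches from the median; that margin is on the change of level alone. Worked on this step, -68.4 kcal/mol less 6.6 kcal/mol makes -75.0 kcal/mol; the value computed at ωB97M-V/def2-TZVP is -75.5 kcal/mol, a gap of 0.5 kcal/mol, inside the margin.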